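`O=[C:10]1[O:6][C@@H:4]2[CH:9]=[CH:7][C@@:11]1(F)[CH:5]=[C:1]2c1ncco1`

In the bicyclic reactant the bridgehead C11 bears the fluorine atom and the carbonyl carbon C10, and the other bridgehead C4 bears a hydrogen atom and the ring oxygen O6. The oxazole ring sits on C1, a neighbour of C4, and C1 is double-bonded to C5. C7 and C9 carry the second ring double bond, with C7 and C5 as the ring neighbours of C11 and C9 as a neighbour of C4. The step as drawn is `O=[C:10]1[O:6][C@@H:4]2[CH:9]=[CH:7][C@@:11]1(F)[CH:5]=[C:1]2c1ncco1>>O=[C:10]=[O:6].F[c:11]1[cH:7][cH:9][cH:4][c:1](-c2ncco2)[cH:5]1`. As drawn, from left to right, this step is a retro-Diels-Alder loss of carbon dioxide from the bicyclic adduct of a 2-pyrone and an alkyne. C11-C10 and C4-O6 break in this step. C10 and O6 leave as carbon dioxide, and the six ring carbons that remain make up a benzene ring bearing the fluorine atom and the oxazole ring.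

The forecaster reasoned that the new benzene ring and the release of carbon dioxide would supply a very large driving force. Such a driving force should make the transition state resemble the reactant and place it early, with both breaking bonds only moderately stretched. The forecaster argued that the barrier should reflect two sigma bonds breaking in a single event and a ring stabilisation arriving late. The forecaster reasoned that stretching C4-O6 would build carboxylate-like negative charge on O6 and leave positive character at C4, allylic to C7-C9 and, it mistakenly thought, conjugated through C1 with the oxazole ring, which in fact sits on the middle carbon of the C4-C1-C5 allyl unit, where the charge does not spread. The forecaster thought that stretching C11-C10 would instead put negative character on C11 and positive character on C10, which it judged unfavourable. It concluded that C4-O6 should change before C11-C10. Even so, the path was expected to run in one stage, crossing a single transition state with no intermediate plateau.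

For the numbers that come next, barriers are counted from the minimum at the reactant end of the path; unless something else is named they are given in electronic energy, in the gas phase, at B3LYP-D3(BJ)/def2-SVP. Likewise, bond orders are Wiberg bond orders in the IAO basis.

Where on the path does the transition state lie? The transition state comes at 35% of the stretch of the path in which the bonds change. The blind forecast that the transition state would be early holds: judged by how far the bond changes have come, the transition state is early.

How far along does each breaking bond reach the midpoint of its change? C4-O6 reaches half of its change at 37% of the stretch of the path in which the bonds change, and C11-C10 reaches half of its change at 46% of that stretch. The blind forecast that C4-O6 would change before C11-C10 along the path has the numbers leaning in its favour: they put C4-O6 ahead, though not by enough on every measure for a firm call.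

How high is the climb to the transition state? The calculation assigns it a barrier in electronic energy above the minimum at the reactant end of the path at ωB97M-V/def2-TZVP//B3LYP-D3(BJ)/def2-SVP in the gas phase that comes to 18.9 kcal/mol. Beside that stands a barrier in electronic energy above the minimum at the reactant end of the path at B3LYP-D3(BJ)/def2-SVP in the gas phase that comes to 14.2 kcal/mol. The blind forecast of 26.0 kcal/mol for the barrier in electronic energy above the minimum at the reactant end of the path at B3LYP-D3(BJ)/def2-SVP in the gas phase lies 11.8 kcal/mol over the calculated value.

Turning to C11-C10 and C4-O6 on the far side of the transition state, at 49% of the stretch of the path in which the bonds change the electronic energy at B3LYP-D3(BJ)/def2-SVP in the gas phase is 10.3 kcal/mol above the minimum at the reactant end of the path, with C11-C10 at 1.93 Å (bond order 0.39), C4-O6 at 1.99 Å (0.28). With the same pair in view, at 96% of that stretch the energy is -25.0 kcal/mol, with C11-C10 at 2.37 Å (bond order 0.07), C4-O6 at 2.31 Å (0.03).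

At 96% of that stretch the path is not yet at its end: the energy there lies 30.5 kcal/mol above the minimum at the product end of the path. The step has a -55.5 kcal/mol reaction energy in electronic energy between the minima at the two ends of the path at B3LYP-D3(BJ)/def2-SVP in the gas phase. The blind forecast that the path would run in one stage holds: the path runs in one stage.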